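Look at the two molecules as drawn: `CC[N+:8](=[CH2:9])[O-:5].CC(C)[C:1]#[C:2]C>>CC[N:8]1[CH2:9][C:1](C(C)C)=[C:2](C)[O:5]1`. On the left, N8 carries an ethyl group and a formal positive charge, O5 carries the formal negative charge, and C9 is a plain methylene end. In the alkyne, C1 bears an isopropyl group and C2 bears a methyl group. What has to happen? C9-C1 forms, O5-C2 forms, C1-C2 drops to a double bond, and C9-N8 drops to a single bond. A ring of five atoms closes, made up of N8, C9, C1, C2 and O5.

The step drawn here, read from left to right, is a 1,3-dipolar cycloaddition of a nitrone to an alkyne.

Now, how high is the barrier of this step? And which number do you mean when you say "the barrier": counted in which kind of energy, and from which zero? You need a convention to begin with. In what follows, energies are given in electronic energy at ωB97M-V/def2-TZVP//B3LYP-D3(BJ)/def2-SVP in the gas phase and a barrier is counted from the separated molecules, unless something else is named.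

Start with the bare electronic energy, where the calculation finds a 14.9 kcal/mol barrier at ωB97M-V/def2-TZVP//B3LYP-D3(BJ)/def2-SVP in the gas phase, in electronic energy, above the separated molecules. What comes with zero-point energy? You arrive at a 16.1 kcal/mol barrier at ωB97M-V/def2-TZVP//B3LYP-D3(BJ)/def2-SVP in the gas phase, in electronic energy with zero-point energy, above the separated molecules. Take enthalpy as the next kind, and the step shows a 15.5 kcal/mol barrier at ωB97M-V/def2-TZVP//B3LYP-D3(BJ)/def2-SVP in the gas phase, in enthalpy, above the separated molecules. Free energy comes next, and here the computed value is a 29.6 kcal/mol barrier at ωB97M-V/def2-TZVP//B3LYP-D3(BJ)/def2-SVP in the gas phase, in free energy (harmonic, 1 atm), above the separated molecules. Treat the low modes after Grimme and you meet a 29.8 kcal/mol barrier at ωB97M-V/def2-TZVP//B3LYP-D3(BJ)/def2-SVP in the gas phase, in free energy (low modes after Grimme, 1 atm), above the separated molecules.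

One more choice remains. The standard state of a free energy is the reference concentration or pressure at which every species is counted, and for dissolved species it is a fixed molar concentration. On the molar standard state, the harmonic treatment gives a 27.7 kcal/mol barrier at ωB97M-V/def2-TZVP//B3LYP-D3(BJ)/def2-SVP in the gas phase, in free energy (harmonic, 1 M), above the separated molecules. The low modes after Grimme on that same standard state bring you to a 27.9 kcal/mol barrier at ωB97M-V/def2-TZVP//B3LYP-D3(BJ)/def2-SVP in the gas phase, in free energy (low modes after Grimme, 1 M), above the separated molecules.

From where are you counting? Up to here, every count began at the separated molecules. The two partners also form a complex, and that complex is a starting point of its own. Counted from it, the electronic energy gives a 19.7 kcal/mol barrier at ωB97M-V/def2-TZVP//B3LYP-D3(BJ)/def2-SVP in the gas phase, in electronic energy, above the complex of the two partners. Take free energy from the same complex and you find a 22.4 kcal/mol barrier at ωB97M-V/def2-TZVP//B3LYP-D3(BJ)/def2-SVP in the gas phase, in free energy (harmonic, 1 atm), above the complex of the two partners.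

Where does the step lead? The step shows a -42.3 kcal/mol reaction energy at ωB97M-V/def2-TZVP//B3LYP-D3(BJ)/def2-SVP in the gas phase, in electronic energy, between the minima at the two ends of the path. The same path carries a -39.5 kcal/mol reaction energy at B3LYP-D3(BJ)/def2-SVP in the gas phase, in electronic energy, between the minima at the two ends of the path.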